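`CC(C)[C:1]#[CH:2].Cl[B:6](Cl)[Cl:4]>>CC(C)/[C:1](=[CH:2]/[Cl:4])[B:6](Cl)Cl`

`FC(F)(F)[C:1]#[CH:2].Cl[B:6](Cl)[Cl:4]>>FC(F)(F)/[C:1](=[CH:2]/[Cl:4])[B:6](Cl)Cl`

Each of the two reactions drawn here, read from left to right, is a haloboration of an alkyne, boron and the halogen adding to one side over four centres.

The single change between the two: the group on C1, isopropyl in the isopropyl member, trifluoromethyl in the trifluoromethyl member. Everything else in the drawings is shared. Each member starts from two molecules. One is a terminal alkyne, C1 triple-bonded to C2, with the varied group on C1 and a hydrogen on C2. The other is boron trichloride, the same partner in both members: B6 carries three chlorines, one of them labelled Cl4. Bond changes, alike for both members: C1-B6 forms, C2-Cl4 forms, B6-Cl4 breaks. C1-C2 is drawn triple in the alkyne and double in the product. Where the group sits: directly on C1, an atom that takes on a new bond, and next to C2, the other alkyne carbon that takes on a new bond. Products: each member gives an alkenyl dichloroborane. C1 holds the varied group and B6, which keeps two chlorines; C2 holds Cl4 and its hydrogen. As drawn, B6 and Cl4 stand cis across C1-C2.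

The geometries come from B3LYP-D3(BJ)/def2-SVP for both kinds of energy, the harmonic frequencies from the same level; for either member a barrier is the height above the separated molecules; the level and the medium stay the same throughout: B3LYP-D3(BJ)/def2-SVP, in the gas phase; gaps of 1.0 kcal/mol or less are left uncalled; a free energy here means 298.15 K and an ideal gas at 1 atm for every molecule; the free energy, unlike the electronic energy, counts that two separate molecules give up free motion to reach one saddle point.

The isopropyl member comes to a barrier of 12.8 kcal/mol in electronic energy, the trifluoromethyl member to one of 18.0 kcal/mol; the isopropyl member's is the lower by 5.2 kcal/mol.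

The barriers in free energy are 25.0 kcal/mol for the isopropyl member and 29.2 kcal/mol for the trifluoromethyl member, a gap of 4.2 kcal/mol with the isopropyl member as the lower.

Going from electronic energy to free energy, the barrier of the isopropyl member moves by +12.2 kcal/mol, that of the trifluoromethyl member by +11.2 kcal/mol; the trifluoromethyl member's barrier less the isopropyl member's makes a gap of +5.2 kcal/mol before the change and of +4.2 kcal/mol after, a move of 1.0 kcal/mol.

With 35 pairs of 39 reactions of this class counted, by size, the median move is 12.2 kcal/mol for a barrier and 0.5 kcal/mol for a gap, and eight gaps of ten move by 1.0 kcal/mol or less; where the gap is called in electronic energy, in 30 pairs, the order holds in free energy in 29, turns in none and is too close to call in 1; the count holds this pair too.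

Where a further pair of the class comes in, the gap in electronic energy stands for the gap in free energy, give or take 1.0 kcal/mol in eight cases of ten; a single barrier is another matter: its median move, 12.2 kcal/mol, is at least twice the gap's, 0.5 kcal/mol; how true the harmonic treatment is lies outside these numbers.

This pair's gap moves by 1.0 kcal/mol, within the 1.0 kcal/mol that eight of ten keep; the isopropyl member has the lower barrier in electronic energy and in free energy alike: the order holds.

How often such an estimate holds was counted on some computed cases of the class; for further cases it may hold less often.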